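`[Pd+:5](<-[P:6](C(C)(C)C)(C)C(C)(C)C)([c:4]1ccccc1[S@@+]([O-])c1c(c(-c2cccnc2)cc2ccccc21)O)<-[OH:1][B-:3]1(OCCO1)[c:2]1ccc(F)cc1`

Three groups sit next to Pd5 at the start: the donor atom P6, the aryl carbon C4 and the hydroxyl oxygen O1, which leads on to boron at B3. We write the whole step on the board: `[Pd+:5](<-[P:6](C(C)(C)C)(C)C(C)(C)C)([c:4]1ccccc1[S@@+]([O-])c1c(c(-c2cccnc2)cc2ccccc21)O)<-[OH:1][B-:3]1(OCCO1)[c:2]1ccc(F)cc1>>[Pd:5](<-[P:6](C)(C(C)(C)C)C(C)(C)C)(<-[OH:1][B:3]1OCCO1)([c:4]1c([S@@+]([O-])c2c(c(cc3ccccc23)-c2cnccc2)O)cccc1)[c:2]1ccc(F)cc1`

OrbMol v2 (a neural network potential) provided both energies and geometries. Pd5 carries di-tert-butylmethylphosphine through P6. The ring of C4 carries a sulfoxide at its neighbouring carbon, and the sulfur leads on to a naphthol with a pyridine ring attached. On the boron side, B3 holds O1, both oxygens of an ethylene glycol ring and the fluorophenyl ring through C2. What happens here is the transmetalation of an aryl boronate to palladium. In the end drawing, Pd5 holds C2, C4, P6 and O1, while B3 holds oxygen atoms alone. C2 leaves B3 for Pd5. The drawing leaves it out, but C2 bridges B3 and Pd5 from the start. Only this step of the coupling was computed, starting from the bound boronate.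

Now we ask what the drawing leaves open. How far does C2 travel on its way to the metal? Pd5-C2 is 2.45 Å in the first minimum, 2.17 Å at the transition state and 2.07 Å in the second minimum. And how far does it get from boron? C2-B3 passes from 1.63 Å in the first minimum to 1.98 Å at the saddle point. Do the atoms already on the metal move along with it? At the transition state Pd5-C4 stands at 1.99 Å; it is 1.99 Å in the first minimum and 1.97 Å in the second minimum. Pd5-P6 is 2.29 Å in the first minimum, 2.36 Å in the transition state and 2.42 Å in the second minimum. Pd5-O1 is 2.13 Å in the first minimum and 2.16 Å at the saddle. What happens to the corner that C2 and O1 make at the metal? The angle C2-Pd5-O1 reads 78° at the saddle, against 67° in the first minimum and 89° in the second minimum. Does the boron centre open out as it lets go of C2? The sum of the three oxygen-boron-oxygen angles at B3 moves from 324° through 341° at the saddle point to 360°. Which atom stands across from which on the metal? At the saddle point the four atoms on Pd5 pair off, C2 across from P6 and O1 across from C4.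

The potential aims to copy ωB97M-V in def2-TZVPD. What does the passage cost? Counting starts at the starting minimum, in gas-phase electronic energy, if nothing else is said. The path goes over a saddle point 12.5 kcal/mol above the start in electronic energy. The path started from one starting conformer. At the same saddle we write down 12.1 kcal/mol as the free energy of activation at 298 K (Grimme's treatment of low modes). On the board we also note 14.0 kcal/mol in electronic energy for the reverse step. The end lies 1.5 kcal/mol below the start in electronic energy. In free energy at 298 K the end lies at -1.8 kcal/mol against the start.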